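Start with what sits at the reacting atoms. In the azide `C[N:4]=[N+:3]=[N-:1]` a methyl group stands on N4, at one end of the chain N4, N3, N1; N3 carries a formal positive charge and N1 a formal negative charge. In the alkyne `FC(F)[C:7]#[CH:9]` a difluoromethyl group stands on C7, and C9, at the other end of the triple bond, carries one hydrogen. On the right you have `C[n:4]1[n:3][n:1][c:7](C(F)F)[cH:9]1`, a neutral molecule with a five-membered ring of three nitrogens and two carbons. As drawn, from left to right, this step is a 1,3-dipolar cycloaddition of an azide to an alkyne. Which bonds are new? N4-C9 forms, joining the methyl-bearing nitrogen to the hydrogen-bearing carbon, and N1-C7 forms, joining the end nitrogen to the carbon with the difluoromethyl group. And which are gone? Every link between atoms on the left survives, but C9-C7 stands in the ring as a ring bond, triple no longer. The comparison is of electronic energies in the gas phase; each reaction energy is taken between the separate, relaxed molecules of the two sides; only the level of the energy changes: the geometries are those of B3LYP-D3(BJ)/def2-SVP. This step's reaction energy reads -80.1 kcal/mol at B3LYP-D3(BJ)/def2-SVP and -72.2 kcal/mol at B3LYP-D3(BJ)/def2-TZVP; that is a shift of +7.9 kcal/mol. Within the class, over 427 counted steps, the median shift is +8.2 kcal/mol, with eight of ten between +7.1 kcal/mol and +9.3 kcal/mol; among those counted, this step lies inside that span. As to a further step of the class, the estimate of the reaction energy at B3LYP-D3(BJ)/def2-TZVP is the value at B3LYP-D3(BJ)/def2-SVP plus 8.2 kcal/mol, with a margin of 1.1 kcal/mol, that span's farthest reach from its median; the margin is on the shift between the two levels alone, not on how accurate either level is. For this step the rule yields -80.1 kcal/mol plus 8.2 kcal/mol, that is -71.9 kcal/mol; the calculation at B3LYP-D3(BJ)/def2-TZVP has -72.2 kcal/mol; 0.3 kcal/mol apart, inside the margin.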